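Read as drawn, the azide `C=C[N:9]=[N+:5]=[N-:3]` carries a vinyl group directly on N9, and the alkyne `CC(=O)OCC[C:1]#[CH:2]` carries a hydrogen on C2 and, on C1, a chain of two methylene units that ends in an ester group. The second azide, `C[N:9]=[N+:5]=[N-:3]`, has a methyl group in that position, and the alkyne partner stays as it is. The vinyl case is drawn as `C=C[N:9]=[N+:5]=[N-:3].CC(=O)OCC[C:1]#[CH:2]>>C=C[n:9]1[n:5][n:3][c:1](CCOC(C)=O)[cH:2]1`. Two bonds form, N9-C2 and N3-C1, and the product `C=C[n:9]1[cH:2][c:1](CCOC(C)=O)[n:3][n:5]1` holds a ring of five atoms. The methyl member joins the same atoms. The one change sits on N9, an atom that takes on a new bond.

From the structures one would expect the methyl group to leave a plain azide, while the vinyl group should conjugate with the azide. That conjugation should stabilise the vinyl azide slightly, and the climb to the transition state should then be longer. The forecaster reasoned that twisting the azide terminus toward the alkyne would also cost the vinyl azide more, since its conjugation would be partly disrupted at the transition state. The forecaster expected the methyl member to have the lower barrier, and it guessed a size for the gap.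

The level is ωB97M-V/def2-TZVP//B3LYP-D3(BJ)/def2-SVP in the gas phase, the energies are given in electronic energy and a barrier is counted from the separated molecules, unless something else is named. The blind forecast that the methyl member would have the lower barrier holds: the barrier in electronic energy above the separated molecules at ωB97M-V/def2-TZVP//B3LYP-D3(BJ)/def2-SVP in the gas phase for the methyl member, 19.0 kcal/mol, is lower than that for the vinyl member, 20.6 kcal/mol. As to the size of the gap, the blind forecast of 2.0 kcal/mol for the gap by which the methyl member would lie below the other, both barriers taken in electronic energy above the separated molecules at ωB97M-V/def2-TZVP//B3LYP-D3(BJ)/def2-SVP in the gas phase, came out 0.4 kcal/mol too large, which counts as a hit. Read from the methyl azide to the vinyl azide, the barrier in electronic energy above the separated molecules at ωB97M-V/def2-TZVP//B3LYP-D3(BJ)/def2-SVP in the gas phase of the vinyl member lies 1.6 kcal/mol above that of the methyl member.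

The transition states come next. The bond to ask about now is N9-C2, which starts at the atom that carries the group. In the calculation, N9-C2 at the transition state of the vinyl member, 2.19 Å, is longer than that bond at the transition state of the methyl member, 2.13 Å. At the other end of the azide, N3-C1 at the transition state of the methyl member, 2.21 Å, is longer than that bond at the transition state of the vinyl member, 2.16 Å. Within each member, the two forming bonds can then be set against each other: N9-C2 at the transition state of the methyl member, 2.13 Å, is shorter than N3-C1, 2.21 Å. For the vinyl azide, N9-C2 at the transition state of the vinyl member, 2.19 Å, and N3-C1, 2.16 Å, are about the same.

Lengths leave open what the bonds have achieved in electronic terms. By way of definition, by bond order is meant the Wiberg bond order in the IAO basis, at B3LYP-D3(BJ)/def2-SVP. Measured in this way, at the transition state of the methyl member, N9-C2 and N3-C1 are about equally far along, and N3-C1 and N9-C2 are about equally far along at the transition state of the vinyl member. Across the pair, the mean share of their change in bond order that the two forming bonds have made at the transition state of the methyl member, 23%, and that at the transition state of the vinyl member, 23%, are about the same. The transition state is early in both members. On how evenly the two bonds change, the synchronicity at the transition state of the vinyl member, 1.00, is larger than that at the transition state of the methyl member, 0.94.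

The end of the step is the ring itself. Here the reaction energy in electronic energy between the separate, relaxed molecules of the two sides at ωB97M-V/def2-TZVP//B3LYP-D3(BJ)/def2-SVP in the gas phase for the vinyl member, -72.9 kcal/mol, is higher than that for the methyl member, -75.9 kcal/mol. Finally, the barrier in electronic energy above the separated molecules at B3LYP-D3(BJ)/def2-SVP in the gas phase for the vinyl member, 14.2 kcal/mol, is higher than that for the methyl member, 12.9 kcal/mol.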